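`COC[C:5]1=[CH:2][C@H:3]2O[C@@H:6]1[CH:8]=[CH:7]2>>COC[C:5]#[CH:2].o1[cH:3][cH:7][cH:8][cH:6]1`

`F[C:5]1=[CH:2][C@H:3]2O[C@@H:6]1[CH:8]=[CH:7]2>>F[C:5]#[CH:2].o1[cH:3][cH:7][cH:8][cH:6]1`

Each of the two reactions drawn here, read from left to right, is a retro-Diels-Alder loss of an alkyne from a 7-oxanorbornadiene to a furan.

The single change between the two structures is the group on C5: a methoxymethyl group in the methoxymethyl member, a fluorine atom in the fluoro member. Everything else in the two reactants is drawn alike. Each reactant is a bicycle of six ring carbons and one oxygen, with C3 and C6 as its bridgehead atoms. The oxygen bridges these two atoms directly; one carbon bridge runs from C3 through C2 and C5 to C6, and the other through C7 and C8. Each carbon bridge holds one double bond, C5-C2 in the first and C7-C8 in the second.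

In both reactions two bonds break, C3-C2 and C6-C5, and no bond forms between atoms that were unbonded. C5-C2 becomes a triple bond. C3-C7 and C8-C6 rise to double bonds, and C7-C8 drops to a single bond. The changed group therefore stands on a reacting atom, C5, an end of the breaking bond C6-C5. The fluorine atom is bonded directly to C5; in the methoxymethyl group, a methylene carbon is bonded to C5 and carries the methoxy oxygen. Each reaction gives two molecules: furan, a five-membered ring of C3, C7, C8, C6 and the oxygen, identical for both members; and an alkyne of C5 and C2, with the changed group on C5 and a hydrogen on C2.

Gaps of 1.0 kcal/mol or less are left uncalled; either member's barrier starts from the reactant at its lowest located minimum; one set of geometries, from B3LYP-D3(BJ)/def2-SVP, serves both kinds of energy, and the harmonic frequencies come from there too; the level B3LYP-D3(BJ)/def2-SVP and the gas phase hold for every barrier here; for the free energies every molecule counts as an ideal gas at 1 atm and 298.15 K.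

In electronic energy one finds a barrier of 36.3 kcal/mol for the methoxymethyl member and of 43.5 kcal/mol for the fluoro member; between the two lies a gap of 7.2 kcal/mol, the methoxymethyl member being the lower.

The barriers in free energy are 32.7 kcal/mol for the methoxymethyl member and 39.8 kcal/mol for the fluoro member; between the two lies a gap of 7.1 kcal/mol, the methoxymethyl member being the lower.

Between electronic energy and free energy the two barriers move by -3.6 kcal/mol (the methoxymethyl member) and -3.7 kcal/mol (the fluoro member); the fluoro member's barrier less the methoxymethyl member's makes a gap of +7.2 kcal/mol before the change and of +7.1 kcal/mol after, a move of 0.1 kcal/mol.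

Among 202 counted pairs that 157 reactions of the class form, the sizes of the moves have these medians: 3.7 kcal/mol for a barrier, 0.2 kcal/mol for a gap; for eight of ten gaps the move is 0.5 kcal/mol or less; among the 95 pairs with a called gap in electronic energy the order is the same in free energy for 82, the other way round for none and too close to call for 13; this pair is one of those counted.

When a further pair of the class is taken up, the estimate of the gap in free energy is the gap in electronic energy, to within 0.5 kcal/mol in eight cases of ten; the barriers themselves move at least twice as far: 3.7 kcal/mol in the median against 0.2 kcal/mol; none of these numbers says how accurate the harmonic treatment is.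

Worked on this pair: a move of 0.1 kcal/mol, within the 0.5 kcal/mol that eight of ten keep; the methoxymethyl member has the lower barrier in electronic energy and in free energy alike: the order holds.

How often such an estimate holds was counted on some computed cases of the class; for further cases it may hold less often.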